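`C[S@@:6](=O)[O:3][CH2:9][C:1]#[C:5]c1cccc(Cl)c1`

What happens to the barrier of this sulfinate shift when the 3-chlorophenyl group on C5 is exchanged for a methoxymethyl group?

Let us begin with the drawings. The first member, as a reaction, is `C[S@@:6](=O)[O:3][CH2:9][C:1]#[C:5]c1cccc(Cl)c1>>C[S@@:6](=O)(=[O:3])[C:5](c1cccc(Cl)c1)=[C:1]=[CH2:9]`, and the second member starts from `COC[C:5]#[C:1][CH2:9][O:3][S@:6](C)=O`. Both reactants have the same core. S6 carries a methyl group and a doubly bonded oxygen, and it is tied through O3 to the methylene carbon C9. C9 is bonded to C1, and C1 is triple-bonded to C5. The one group that differs sits on C5, an atom that gains a bond: C5-S6 forms and C9-O3 breaks, and the reacting atoms form a ring of five atoms at the transition state. In the 3-chlorophenyl member, a ring carbon is bonded straight to C5. In the methoxymethyl member, a saturated carbon stands between C5 and the ether oxygen.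

What might one foresee from that alone? The forecaster reasoned that the aryl ring would conjugate with the system developing over C5, C1 and C9. It argued that the ring should spread charge there, with the meta chlorine leaving that conjugation in place. The forecaster judged that the methoxymethyl group could offer no conjugation and that its oxygen would act only as an inductive sink. The forecaster concluded that the 3-chlorophenyl member would have the lower barrier, and it guessed the size of the gap as well.

Energies are given in electronic energy at ωB97M-V/def2-TZVP//B3LYP-D3(BJ)/def2-SVP in the gas phase, unless something else is named, and a barrier is counted from the reactant at its lowest located minimum. The blind forecast that the 3-chlorophenyl member would have the lower barrier does not hold: the barrier in electronic energy above the reactant at its lowest located minimum at ωB97M-V/def2-TZVP//B3LYP-D3(BJ)/def2-SVP in the gas phase for the methoxymethyl member, 24.9 kcal/mol, is lower than that for the 3-chlorophenyl member, 27.9 kcal/mol. On the size of the gap, the blind forecast of 2.5 kcal/mol for the gap by which the 3-chlorophenyl member would lie below the other, both barriers taken in electronic energy above the reactant at its lowest located minimum at ωB97M-V/def2-TZVP//B3LYP-D3(BJ)/def2-SVP in the gas phase, came out 5.5 kcal/mol too large. Going from one member to the other, the barrier in electronic energy above the reactant at its lowest located minimum at ωB97M-V/def2-TZVP//B3LYP-D3(BJ)/def2-SVP in the gas phase of the methoxymethyl member lies 3.0 kcal/mol below that of the 3-chlorophenyl member.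

Now let us look inside the two transition states, bond by bond. Bond orders are Wiberg bond orders in the IAO basis, at B3LYP-D3(BJ)/def2-SVP. The group sits on C5. The bond to ask about now is C5-S6. The two members are about the same in the mean share of their change in bond order that the two forming and breaking bonds have made and the share of its change in bond order that C5-S6 has made, all at the transition state. Then we come to the breaking bond, C9-O3: the share of its change in bond order that C9-O3 has made at the transition state of the methoxymethyl member, 31%, is larger than that at the transition state of the 3-chlorophenyl member, 25%. Within each member, the two bonds can be set against each other. C5-S6 is further along than C9-O3 at the transition state of the 3-chlorophenyl member, and at the transition state of the methoxymethyl member, C5-S6 is further along than C9-O3.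

How evenly do the bonds change? The synchronicity at the transition state of the 3-chlorophenyl member, 0.46, is smaller than that at the transition state of the methoxymethyl member, 0.52. And where along the path does the saddle point sit? Here the transition state is central in both members.

The two steps end at `C=C=C(c1cccc(Cl)c1)S(C)(=O)=O` and `C=C=C(COC)S(C)(=O)=O`, and the reaction energy in electronic energy between the separate, relaxed molecules of the two sides at ωB97M-V/def2-TZVP//B3LYP-D3(BJ)/def2-SVP in the gas phase for the 3-chlorophenyl member, -11.2 kcal/mol, is higher than that for the methoxymethyl member, -15.3 kcal/mol. One last look goes to the level that supplied the geometries: the barrier in electronic energy above the reactant at its lowest located minimum at B3LYP-D3(BJ)/def2-SVP in the gas phase for the methoxymethyl member, 31.2 kcal/mol, is lower than that for the 3-chlorophenyl member, 33.4 kcal/mol.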